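I have one step in front of me: `CC(=O)c1ccc([C:3]#[C:6][CH2:4][O:2][C:9](C)=[CH2:7])cc1>>CC(=O)c1ccc([C:3]([CH2:7][C:9](C)=[O:2])=[C:6]=[CH2:4])cc1`.

The forecaster reasoned from these structures that O2, C4, C6, C3, C7 and C9 would form a cyclic array. I will read that chain off the drawing myself. C3 carries the benzene ring with its para acetyl group, and C3 is triple-bonded to C6. C6 is bonded to the methylene carbon C4. C4 is joined to O2, and O2 is joined to C9. C9 bears a methyl group and is double-bonded to the methylene end C7. On the product side, C7 is bonded to C3, and the link between O2 and C4 is gone. C9 is now a ketone carbon, and C3, C6 and C4 make up the allene. So C7-C3 forms and O2-C4 breaks. C9-O2 rises to a double bond, and C7-C9 drops to a single bond. C4-C6 gains double-bond character, and C6-C3 goes from triple to double as drawn.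

As drawn, from left to right, this step is a propargyl Claisen-type [3,3]-sigmatropic rearrangement to an allene.

Now I retrace the forecast, before I look at a single number. The forecaster argued that the driving force would be strong. The forecaster reasoned that a carbon-oxygen double bond would replace a carbon-oxygen single bond and an enol ether, and that this would more than pay for turning an alkyne into an allene. The forecaster thought the aryl group on C3 should lower the barrier slightly, and the methyl on C9 should help as well. Against that, the forecaster reasoned that the linear alkyne must bend to reach C7, and that this should make the step harder. With these pulls in mind, the forecaster guessed a barrier. The forecaster expected the forming C7-C3 bond to be still long at the transition state. The forecaster expected the breaking O2-C4 bond to be only moderately stretched. The forecaster reasoned that bond breaking should run a little ahead of bond making when the breaking bond is to oxygen. The forecaster judged the whole transition state to be central.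

I leave the forecast there and move to the calculation, one question at a time.

Energy comes first. What follows is electronic energy at ωB97X-D/def2-TZVP on geometries from B3LYP-D3(BJ)/def2-SVP in the gas phase, with each barrier counted from the minimum at the reactant end of the path, wherever nothing else is named. How far apart are the two ends? The step comes with a reaction energy of -25.4 kcal/mol at ωB97X-D/def2-TZVP//B3LYP-D3(BJ)/def2-SVP in the gas phase, in electronic energy, between the minima at the two ends of the path. What connects the two minima? The calculation locates a saddle point with a single imaginary frequency of 533i cm-1. Along the path the bonds change in one stage. How high is that saddle point? The step has a barrier of 30.5 kcal/mol at ωB97X-D/def2-TZVP//B3LYP-D3(BJ)/def2-SVP in the gas phase, in electronic energy, above the minimum at the reactant end of the path. The blind forecast of 29.0 kcal/mol for the barrier in electronic energy above the minimum at the reactant end of the path at ωB97X-D/def2-TZVP//B3LYP-D3(BJ)/def2-SVP in the gas phase turned out 1.5 kcal/mol too low, which counts as a hit.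

Now the geometry, and I take the breaking bond. I start from O2-C4 at 1.42 Å at the reactant end of the path and arrive at O2-C4 at 1.80 Å at the transition state. The forecast of 1.95 Å for O2-C4 turned out 0.15 Å too long, which counts as a hit.

The new bond is my next question. From the product side I read C7-C3 at 1.52 Å at the product end of the path against C7-C3 at 2.19 Å at the transition state. For this distance, the forecast of 2.25 Å for C7-C3 turned out 0.06 Å too long, which counts as a hit.

Lengths alone leave me unsure how far the electrons have moved, so I turn to bonding. By bond order is meant the Wiberg bond order in the IAO basis, by charge the IAO charge, at B3LYP-D3(BJ)/def2-SVP. The two drawn changes stand at a C7-C3 bond order of 0.34 at the transition state and an O2-C4 bond order of 0.52. Around the ring I read a C9-O2 bond order of 1.33 and a C4-C6 bond order of 1.38, then a C7-C9 bond order of 1.47 and a C6-C3 bond order of 2.31.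

What about the atoms themselves? At the oxygen I set O2 with a charge of -0.34 e at the reactant end of the path beside O2 with a charge of -0.40 e at the transition state. At its old partner I set C4 with a charge of -0.05 e at the reactant end of the path beside C4 with a charge of -0.12 e at the transition state. At the new bond I have C7 with a charge of -0.36 e at the reactant end of the path beside C7 with a charge of -0.32 e at the transition state. Its other end has C3 with a charge of -0.04 e at the reactant end of the path beside C3 with a charge of -0.01 e at the transition state.

Then the motion over the saddle point. O2-C4 makes up 61% of the stretching of the two forming and breaking bonds in the imaginary mode, and C7-C3 makes up 39% of the stretching of the two forming and breaking bonds in the imaginary mode.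

How far has each bond come? C7-C3 has covered 35% of the way to its product bond order at the transition state, and O2-C4 has covered 46% of the way to its product bond order. The calculation gives a synchronicity of 0.87 at the transition state. On average the two forming and breaking bonds stand at 40% of their change in bond order at the transition state. On the place of the saddle point along the path, the blind forecast that the transition state would be central holds: the saddle point is central.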